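In `c1ccc(O[C@@H]2C[C@H:9]3[CH:7]=[N:6][C@@H:1]2[N:8]=[N:5]3)cc1` the phenoxy group sits on the ring carbon bonded to C1, and the ring carbon bonded to C9 is a methylene group. C1 and C9 are the two bridgehead carbons of the bicycle, and three bridges of two atoms each join them: N8 and N5, linked by a double bond; N6 and C7, also linked by a double bond; and the pair of carbons that carries the phenoxy group and the methylene group. The reaction as drawn is `c1ccc(O[C@@H]2C[C@H:9]3[CH:7]=[N:6][C@@H:1]2[N:8]=[N:5]3)cc1>>c1ccc(O[C@@H]2C[CH:9]=[CH:7][N:6]=[CH:1]2)cc1.[N:5]#[N:8]`. As drawn, from left to right, this step is a retro-Diels-Alder loss of dinitrogen from the bridged adduct of an azine and an alkene or allene. Two bonds break, C9-N5 and N8-C1, and N5-N8 rises to a triple bond. In the six-membered ring of the product, C9-C7 rises to a double bond, C1-N6 rises to a double bond, and N6-C7 drops to a single bond. The saddle point and the minima on both sides were optimised at B3LYP-D3(BJ)/def2-SVP; every other level here is a single point on those geometries. How high is the barrier for this loss of dinitrogen, and how far does its value differ from level to level? How far does the reaction energy differ? Unless something else is named, barriers are counted from the reactant at its lowest located minimum and given in electronic energy, in the gas phase, at B3LYP-D3(BJ)/def2-SVP.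

On the geometry's own terms, the step has a barrier that comes to 7.2 kcal/mol in electronic energy above the reactant at its lowest located minimum at B3LYP-D3(BJ)/def2-SVP in the gas phase. Three single-point levels come next, each applied to the same saddle point and minima. The calculation arrives at a barrier that comes to 6.9 kcal/mol in electronic energy above the reactant at its lowest located minimum at B3LYP/6-31G(d)//B3LYP-D3(BJ)/def2-SVP in the gas phase. Next in line stands a barrier that comes to 7.0 kcal/mol in electronic energy above the reactant at its lowest located minimum at B3LYP-D3(BJ)/6-31G(d)//B3LYP-D3(BJ)/def2-SVP in the gas phase. The remaining single point brings a barrier that comes to 5.9 kcal/mol in electronic energy above the reactant at its lowest located minimum at B3LYP-D3(BJ)/def2-TZVP//B3LYP-D3(BJ)/def2-SVP in the gas phase.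

Now the two ends of the step, the bicycle on one side and the ring with dinitrogen on the other. Their comparison starts from a reaction energy of -30.6 kcal/mol in electronic energy between the separate, relaxed molecules of the two sides at B3LYP-D3(BJ)/def2-SVP in the gas phase. The single points then supply a reaction energy of -33.4 kcal/mol in electronic energy between the separate, relaxed molecules of the two sides at B3LYP/6-31G(d)//B3LYP-D3(BJ)/def2-SVP in the gas phase. Beside it stands a reaction energy of -28.3 kcal/mol in electronic energy between the separate, relaxed molecules of the two sides at B3LYP-D3(BJ)/6-31G(d)//B3LYP-D3(BJ)/def2-SVP in the gas phase. The series closes with a reaction energy of -36.1 kcal/mol in electronic energy between the separate, relaxed molecules of the two sides at B3LYP-D3(BJ)/def2-TZVP//B3LYP-D3(BJ)/def2-SVP in the gas phase.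

What remains is each barrier set against the geometry's own level, in the same order of levels. To begin, from B3LYP-D3(BJ)/def2-SVP to B3LYP/6-31G(d)//B3LYP-D3(BJ)/def2-SVP the barrier, counted from the reactant at its lowest located minimum, moves by 0.3 kcal/mol: the two values count as about the same; both barriers are in electronic energy in the gas phase. Next, from B3LYP-D3(BJ)/def2-SVP to B3LYP-D3(BJ)/6-31G(d)//B3LYP-D3(BJ)/def2-SVP the barrier, counted from the reactant at its lowest located minimum, moves by 0.2 kcal/mol: the two values count as about the same; both barriers are in electronic energy in the gas phase. Finally, from B3LYP-D3(BJ)/def2-SVP to B3LYP-D3(BJ)/def2-TZVP//B3LYP-D3(BJ)/def2-SVP the barrier, counted from the reactant at its lowest located minimum, falls by 1.3 kcal/mol; both barriers are in electronic energy in the gas phase.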